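How far does the barrier of this step differ from one level of theory to another?

Let us start from the drawing, `CCO/[CH:6]=[CH:2]/[CH:4]=[CH:9]/COC[CH:3]=[CH2:1]>>CCO[C@H:6]1[CH2:1][C@H:3]2COC[C@H:9]2[CH:4]=[CH:2]1`. An ethoxy group sits on C6, and C6 is double-bonded to C2. C2 is joined to C4, and C4 is double-bonded to C9. C9 carries the tether: a methylene group, an ether oxygen and a second methylene group lead from it to C3. C3 is double-bonded to C1, a methylene end with no substituent.

Two bonds form: C9-C3 and C6-C1. C9-C4 drops to a single bond, C2-C6 drops to a single bond, C3-C1 drops to a single bond, and C4-C2 rises to a double bond. The product `CCO[C@@H]1C=C[C@@H]2COC[C@@H]2C1` holds a six-membered carbon ring fused to a five-membered ring with one oxygen in it. The step drawn here, read from left to right, is an intramolecular Diels-Alder reaction. At the saddle point the ring fusion is cis.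

Now the open questions. How high is the barrier to making these two bonds? What becomes of that number when the energy is taken at another level? And how far does the energy of the product lie from that of the reactant?

The saddle point and the minima on both sides were optimised at B3LYP-D3(BJ)/def2-SVP, and each other level here is a single point on those geometries. The level is B3LYP-D3(BJ)/def2-SVP in the gas phase, the energies are given in electronic energy and a barrier is counted from the reactant at its lowest located minimum, unless something else is named.

Start with the dispersion term: at B3LYP-D3(BJ)/def2-SVP, in electronic energy, the D3(BJ) dispersion term lowers the barrier, counted from the reactant at its lowest located minimum, by 5.9 kcal/mol. One level remains: set against B3LYP-D3(BJ)/def2-SVP, ωB97X-D/def2-SVP//B3LYP-D3(BJ)/def2-SVP raises the barrier, counted from the reactant at its lowest located minimum, by 3.2 kcal/mol; both barriers are in electronic energy in the gas phase.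

What about the height of the climb itself? The barrier in electronic energy above the reactant at its lowest located minimum in the gas phase, always with the saddle point and the minima on both sides as optimised at B3LYP-D3(BJ)/def2-SVP, comes to 22.3 kcal/mol at B3LYP-D3(BJ)/def2-SVP, 28.2 kcal/mol at B3LYP/def2-SVP and 25.5 kcal/mol at ωB97X-D/def2-SVP.

What remains is the energy of the product against the reactant. The geometry's own level gives a -30.0 kcal/mol reaction energy in electronic energy between the reactant and the product, each at its lowest located minimum at B3LYP-D3(BJ)/def2-SVP in the gas phase. Next comes a -25.9 kcal/mol reaction energy in electronic energy between the reactant and the product, each at its lowest located minimum at B3LYP/def2-SVP//B3LYP-D3(BJ)/def2-SVP in the gas phase. The third level brings a -38.3 kcal/mol reaction energy in electronic energy between the reactant and the product, each at its lowest located minimum at ωB97X-D/def2-SVP//B3LYP-D3(BJ)/def2-SVP in the gas phase.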